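Start with what hangs on the carbon chain of `[CH2:8]=[CH:5]/[CH:1]=[CH:7]\[C:4](=[CH2:3])N(C)C(C)=O`. There is one substituent to look at, an amide nitrogen on C4, and that nitrogen also holds a methyl group and an acetyl group. C4 stands second from one end of the chain. Its two carbon neighbours are C3, a bare methylene end, and C7, which carries one hydrogen. C1 and C5 also carry one hydrogen each, and C8, the other end of the chain, is a second bare methylene. With the labels in place the molecule reads `CC(=O)N(C)[C:4](/[CH:7]=[CH:1]\[CH:5]=[CH2:8])=[CH2:3]`. Going along the carbons, the order is C3, C4, C7, C1, C5, C8, and three double bonds alternate with two single bonds. The double bond in the middle of the chain is drawn cis, with C4 and C5 on the same side of it.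

The step joins the two methylene ends. C8-C3 forms as the one new bond, so a six-membered ring closes. No bond breaks, and the double bonds shift round the ring. C4-C3 drops to a single bond, C1-C7 drops to a single bond, and C8-C5 drops to a single bond, while C7-C4 rises to a double bond and C5-C1 rises to a double bond. No atom leaves, no atom comes in and no hydrogen moves, so the product is an isomer of the starting material.

That product is `CC(=O)N(C)C1=CC=CCC1`, or with labels `CC(=O)N(C)[C:4]1=[CH:7][CH:1]=[CH:5][CH2:8][CH2:3]1`. It is a six-membered carbon ring with two double bonds, linked to each other through C7 and C1. The amide nitrogen stays on C4 with its methyl and acetyl groups, and it still sits on a carbon of a double bond, now a ring carbon. C3 and C8 are the two neighbouring methylene groups of the ring.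

A card of this reaction's class is counted over 39 reactions that we have computed ourselves, each with a path that joins its two ends; each is, as drawn, a 6 pi electrocyclic ring closure; all of them start from a 2-substituted hexatriene. The level is ωB97M-V/def2-TZVP//B3LYP-D3(BJ)/def2-SVP in the gas phase, the energies are electronic, and a barrier counts from the minimum at the reactant end of the path. The card's median barrier is 22.8 kcal/mol, and eight of ten of its barriers lie between 21.2 kcal/mol and 24.1 kcal/mol. As an estimate for a member left out, the median of the others has a mean absolute error of 1.0 kcal/mol; for 90% of the members it lies within two kcal/mol. Left out in its turn, this reaction is given 22.9 kcal/mol. Calculated, the barrier is 21.2 kcal/mol. That lies at the lower edge of the span of the card's middle eight tenths. The estimate came out 1.7 kcal/mol too high, a miss larger than the card's mean error of 1.0 kcal/mol. At the saddle point, for C8-C3 the card's middle eight tenths run from 2.27 Å to 2.29 Å, the card's estimate is 2.28 Å, the calculated length 2.28 Å. The saddle point is central, judged by how far the bond changes have come.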